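Each molecule here carries an ethyl group and a methyl group on one carbon, with no hydrogen on that carbon. Joined to it by a double bond stands a carbon that has nothing else on it but a doubly bonded oxygen. The reaction as drawn is `CC[C:6](C)=[C:1]=O.CC[C:8](C)=[C:3]=O>>CC[C@@:6]1(C)[C:1](=O)[C@:8](C)(CC)[C:3]1=O`. The step drawn here, read from left to right, is a [2+2] cycloaddition of two ketenes to a cyclobutane-1,3-dione.

The two partners are one compound drawn twice, and the labels tell them apart. In the left-hand molecule, C6 bears the ethyl and methyl groups and C1 is the carbonyl carbon. In the right-hand molecule, C8 bears the ethyl and methyl groups and C3 is the carbonyl carbon. Each molecule has two double bonds meeting at its carbonyl carbon, one to oxygen and one to the substituted carbon.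

Two bonds form, and each of them joins the two molecules. C6-C3 forms between the substituted carbon of the left-hand molecule and the carbonyl carbon of the right-hand one. C1-C8 forms the other way round, between the carbonyl carbon of the left-hand molecule and the substituted carbon of the right-hand one. C6-C1 drops to a single bond, and C8-C3 drops to a single bond. Both carbon-oxygen double bonds stay as drawn, no atom leaves and no hydrogen moves.

New in the product is a four-membered ring made of carbon atoms alone, running C6, C1, C8, C3. C1 and C3 are now ring ketone carbons, at alternate ring positions. C6 and C8 each keep their ethyl and methyl groups, now with two ring bonds beside them, and both are drawn as stereocentres.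

Geometries from B3LYP-D3(BJ)/def2-SVP; on them electronic energies in the gas phase, barriers from the separated molecules. The barrier of this step: 23.3 kcal/mol at B3LYP/def2-SVP; 14.3 kcal/mol at B3LYP-D3(BJ)/def2-SVP; the move, -9.0 kcal/mol. In its class, 99 steps computed alike, the same change comes to -6.1 kcal/mol in the median and to between -8.0 kcal/mol and -4.8 kcal/mol in eight of ten: this step lies under the lower end of that span. In eight of ten or more of these steps the class's median, added to the barrier at B3LYP/def2-SVP, gave the barrier at B3LYP-D3(BJ)/def2-SVP to within 1.9 kcal/mol: on a next step of the class computed alike allow for that much. This step's own sum, 17.2 kcal/mol, misses its barrier at B3LYP-D3(BJ)/def2-SVP by 2.9 kcal/mol: more than the allowance; without the median added the miss is 9.0 kcal/mol; this step is itself among the 99 steps counted.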